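The bonds that have to be made and broken are named by the atom labels of the reaction as drawn: `C/[N+:1]([CH2-:2])=[CH:5]\C#N.FC(F)(F)C(F)(F)[CH:4]=[CH2:9]>>C[N:1]1[CH2:2][C@@H:4](C(F)(F)C(F)(F)F)[CH2:9][C@H:5]1C#N`. As drawn, from left to right, this step is a 1,3-dipolar cycloaddition of an azomethine ylide to an alkene.

Two bonds form, C5-C9 and C2-C4, and C9-C4 and N1-C5 each drop to a single bond. Nothing breaks outright: each pair of atoms bonded in the starting structures remains bonded in the product.

The ylide `[CH2-:2]/[N+:1](C)=[CH:5]/C#N` is drawn with its formal charges on neighbouring atoms, a positive charge on N1 and a negative charge on C2. N1 bears a methyl group, and a drawn double bond joins it to C5. C2 is a methylene end, with two hydrogens and its link to N1. C5 has one hydrogen and the cyano group. C2-N1 is drawn single on both sides of the arrow.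

The alkene `[CH2:9]=[CH:4]C(F)(F)C(F)(F)F` is a terminal one. C9 is its methylene end, with two hydrogens. C4 has one hydrogen and the pentafluoroethyl group, attached through a difluoromethylene carbon whose neighbour is a trifluoromethyl group.

Read across the two molecules, each new bond pairs a carbon bearing a substituent with a methylene carbon: the cyano-bearing C5 bonds to the methylene C9, and the methylene C2 bonds to C4, which bears the fluorinated chain.

The product `C[N:1]1[CH2:2][C@@H:4](C(F)(F)C(F)(F)F)[CH2:9][C@H:5]1C#N` is a saturated five-membered ring with one nitrogen. Round the ring the atoms run N1, C2, C4, C9, C5 and back to N1. Of these, N1, C2 and C5 come from the ylide, and C4 and C9 from the alkene. In the product N1 keeps its methyl group, and neither N1 nor C2 carries a formal charge. C4 and C5 are stereocentres, each drawn with a defined configuration. They bear the pentafluoroethyl and cyano groups, with C9 between the two, and C2 and C9 are ring methylene groups.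

The transition state of this path has the endo shape. How far have C5-C9 and C2-C4 come at the saddle point, and where does that place this step among its like?

A bond's progress is the share made of its change in Wiberg bond order from end to end of the path; the energies, electronic, in the gas phase, at B3LYP-D3(BJ)/def2-SVP, count from the complex of the two partners. The barrier comes to 1.8 kcal/mol, the reaction energy to -47.7 kcal/mol. The saddle point has C5-C9 at 2.41 Å (bond order 0.27) and C2-C4 at 2.45 Å (bond order 0.24). The 258 steps of its class, computed alike, have a median of 27% for how far the two forming bonds have come at the saddle point, and eight of ten lie between 20% and 30%; here it is 21% on the mean: this step lies at the lower edge of that span, within a point of its end. Of these steps the half with a reaction energy of -43.0 kcal/mol or under has its saddle points at a median of 26%, the other half at 27%: within a point of each other: in this class the two halves do not part; this step is of the more downhill half. Beside two other classes computed alike, from the most downhill on, each with its median reaction energy and the median of how far the bonds have come at its saddle points: this step's class, 258 steps: -43.0 kcal/mol, 27%; a transfer of two hydrogens from an amine borane to a carbonyl group, 97 steps: -15.3 kcal/mol, 38%; a Chugaev elimination, 42 steps: +2.6 kcal/mol, 45%. Within 7 points of the median of this step's class: there lie eight of ten or more of its steps, and so much a next step of the class has to allow for. For steps of this kind the more reliable ωB97M-V/def2-TZVP puts the reaction energy about 9 kcal/mol lower than B3LYP-D3(BJ)/def2-SVP does, which would make it about -57 kcal/mol for this step. At ωB97M-V/def2-TZVP the median reaction energy for this step's class would be about -52 kcal/mol in place of -43.0 kcal/mol.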